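`CC(C)(C)[S:5][O:7][CH2:9][C:2]#[C:3]C#N`

One group separates the two reactions: the substituent on C3 is a cyano group in one member and a trifluoromethyl group in the other. The cyano member is drawn as `CC(C)(C)[S:5][O:7][CH2:9][C:2]#[C:3]C#N>>CC(C)(C)[S@@:5](=[O:7])[C:3](C#N)=[C:2]=[CH2:9]`, and the trifluoromethyl member as `CC(C)(C)[S:5][O:7][CH2:9][C:2]#[C:3]C(F)(F)F>>CC(C)(C)[S@@:5](=[O:7])[C:3](C(F)(F)F)=[C:2]=[CH2:9]`. In both, C3-S5 forms and C9-O7 breaks, while C2-C3 drops from a triple to a double bond, C2-C9 rises to a double bond and O7-S5 rises to a double bond. The varied group sits directly on C3, an atom that gains a bond. At the transition state of each member, the reacting atoms form a ring of five atoms.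

What does the exchange do to the barrier, and what does it do at each transition state? What follows is electronic energy at ωB97M-V/def2-TZVP on geometries from B3LYP-D3(BJ)/def2-SVP in the gas phase, with each barrier counted from the reactant at its lowest located minimum, wherever nothing else is named. For the pair, going from the trifluoromethyl member to the cyano member raises the barrier in electronic energy above the reactant at its lowest located minimum at ωB97M-V/def2-TZVP//B3LYP-D3(BJ)/def2-SVP in the gas phase by 6.0 kcal/mol, from 13.3 kcal/mol to 19.3 kcal/mol.

By bond order is meant the Wiberg bond order in the IAO basis, by charge the IAO charge, at B3LYP-D3(BJ)/def2-SVP. The varied group stands on C3. How far has C3-S5 come at each transition state? In the calculation, the share of its change in bond order that C3-S5 has made at the transition state of the cyano member, 56%, is smaller than that at the transition state of the trifluoromethyl member, 83%. And C9-O7, the bond that breaks? Here the share of its change in bond order that C9-O7 has made at the transition state of the cyano member, 48%, is larger than that at the transition state of the trifluoromethyl member, 41%. Within the trifluoromethyl member, at the transition state of the trifluoromethyl member, C9-O7 is less advanced than C3-S5. Placed on the path, the transition state of the trifluoromethyl member is late, while the transition state of the cyano member is central.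

Where does each step end? The reaction energy in electronic energy between the reactant and the product, each at its lowest located minimum at ωB97M-V/def2-TZVP//B3LYP-D3(BJ)/def2-SVP in the gas phase for the cyano member, -3.7 kcal/mol, is higher than that for the trifluoromethyl member, -6.6 kcal/mol. How do the two barriers stand with the method that supplied the geometries? The barrier in electronic energy above the reactant at its lowest located minimum at B3LYP-D3(BJ)/def2-SVP in the gas phase for the cyano member, 19.3 kcal/mol, is higher than that for the trifluoromethyl member, 15.4 kcal/mol.

Which charges sit on the reacting atoms at each transition state? On the carbon that carries the varied group, the charge on C3 at the transition state of the cyano member, -0.14 e, is more positive than that at the transition state of the trifluoromethyl member, -0.23 e. For O7, the charge on O7 at the transition state of the trifluoromethyl member, -0.64 e, and that at the transition state of the cyano member, -0.63 e, are about the same. For S5, the charge on S5 at the transition state of the cyano member, 0.68 e, is more negative than that at the transition state of the trifluoromethyl member, 0.79 e.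

Does the barrier go along with the charge on S5?

In this pair the lower barrier in electronic energy above the reactant at its lowest located minimum at ωB97M-V/def2-TZVP//B3LYP-D3(BJ)/def2-SVP in the gas phase goes with the more positive charge on S5 at the transition state.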